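In `CC[C:9](C(=O)OC)=[N+:8]=[N-:5].c1cc([C:4]#[CH:7])ccn1>>CC[C@@:9]1(C(=O)OC)[N:8]=[N:5][C:4](c2ccncc2)=[CH:7]1` the bonds to be made are C9-C7 and N5-C4, and the drawing marks no bond as broken.

As drawn, from left to right, this step is a 1,3-dipolar cycloaddition of a diazo compound to an alkyne.

The diazo compound is `CC[C:9](=[N+:8]=[N-:5])C(=O)OC`. Its carbon C9 bears an ethyl group and a methyl ester group, bonded through the ester's carbonyl carbon, and a double bond joins C9 to N8. N8 carries a formal positive charge and is joined by a double bond to the terminal N5, which carries a formal negative charge. The alkyne is `[CH:7]#[C:4]c1ccncc1`, in which a triple bond joins C4 to C7. C7, the partner of C9, is the terminal carbon and carries one hydrogen. C4, the partner of N5, is bonded to the carbon of the pyridine ring that stands opposite the ring nitrogen. C9-N8 drops to a single bond, and C7-C4 drops from a triple to a double bond. The product `CC[C@:9]1(C(=O)OC)[CH:7]=[C:4](c2ccncc2)[N:5]=[N:8]1` contains a five-membered ring of C9, N8, N5, C4 and C7, and the formal charges on N8 and N5 are absent from it. In this product C9 has four different neighbours, namely the ethyl group, the ester carbon, N8 and C7, and the drawing gives that centre one definite configuration.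

The level is B3LYP-D3(BJ)/def2-SVP throughout, and the kind of energy is electronic; the zero of every barrier is the separated molecules; a solvent model enters by single points alone, on the geometries optimised in the gas phase.

In a conductor-like polarizable continuum model of acetonitrile this step's barrier is 13.0 kcal/mol; in the SMD (solvation model based on density) continuum model of acetonitrile it is 12.0 kcal/mol, and the shift is -1.0 kcal/mol.

Looking at all 520 counted steps of this class, a median shift of -0.8 kcal/mol is found, and a span of -1.3 kcal/mol to -0.2 kcal/mol for eight of ten; this step is one of the counted; it lies within that span.

Turning to a further step of this class, the class's rule gives that step's barrier in the SMD model of acetonitrile as the one in the conductor-like model of acetonitrile less 0.8 kcal/mol; the margin on that is 0.6 kcal/mol (so far does the span reach from its median); what the margin covers is the shift's spread among the counted steps, not a model's error; with 0.6 kcal/mol of margin on 0.8 kcal/mol, eight cases of ten share the sign of the shift, while its size runs from -1.3 kcal/mol to -0.2 kcal/mol.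

Carried out on this step, the rule gives 13.0 kcal/mol less 0.8 kcal/mol, that is 12.2 kcal/mol; the calculation in the SMD model of acetonitrile gives 12.0 kcal/mol, and that leaves 0.2 kcal/mol, inside the margin; the barrier in the conductor-like model of acetonitrile, left as it is, lies 1.0 kcal/mol from the value computed in the SMD model of acetonitrile.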